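`Fc1c(F)c(F)c(/[C:2]([CH:3]=[CH2:6])=[CH:10]/[CH:8]=[CH:7]\[CH3:9])c(F)c1F`

Once H9 leaves the methyl carbon C9 of `[CH2:6]=[CH:3]/[C:2](=[CH:10]\[CH:8]=[CH:7]/[CH3:9])c1c(F)c(F)c(F)c(F)c1F`, where does it land: on C2 or on C6?

Skeleton first, with the labels in place: `Fc1c(F)c(F)c(/[C:2]([CH:3]=[CH2:6])=[CH:10]/[CH:8]=[CH:7]\[CH3:9])c(F)c1F`. C9 is the methyl carbon on C7. C7 is double-bonded to C8, C8 is singly bonded to C10, and C10 is double-bonded to C2. C2 carries the pentafluorophenyl ring and a vinyl group made of C3 and C6, with C6 as its terminal carbon. That gives three carbon-carbon double bonds in one alternating row, running from C9's neighbour out to C6.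

Count from C9 as atom one, along C7, C8 and C10: C2 is atom five. C3 and C6 take the count to seven. Those counts are the names of the two routes.

Both routes share these changes: H9-C9 breaks, C9-C7 rises to a double bond, C8-C10 rises to a double bond, C7-C8 drops to a single bond, and C10-C2 drops to a single bond. On each route one bond to H9 breaks and one forms.

The fork is at the receiving atom. In the one-seven hydrogen shift, `Fc1c(F)c(F)c(/[C:2]([CH:3]=[CH2:6])=[CH:10]/[CH:8]=[CH:7]\[CH3:9])c(F)c1F>>Fc1c(F)c(F)c([C:2](=[CH:3]/[CH3:6])/[CH:10]=[CH:8]\[CH:7]=[CH2:9])c(F)c1F`, H9-C6 forms, C3-C6 drops to a single bond, and C2-C3 rises to a double bond. C6 becomes a methyl carbon and C9 a methylene end. The product `C=C/C=C\C(=C/C)c1c(F)c(F)c(F)c(F)c1F` again has three double bonds in an alternating row. In the one-five hydrogen shift, `C=C/[C:2](c1c(F)c(F)c(F)c(F)c1F)=[CH:10]\[CH:8]=[CH:7]/[CH3:9]>>C=C[C@@H:2](c1c(F)c(F)c(F)c(F)c1F)/[CH:10]=[CH:8]\[CH:7]=[CH2:9]`, H9-C2 forms and the vinyl group stays as drawn. C2 ends with four single bonds and is a stereocentre in `C=C/C=C\[C@@H](C=C)c1c(F)c(F)c(F)c(F)c1F`, standing between the vinyl group and the remaining pair of double bonds.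

Open points to settle: how far have the changing bonds come at each transition state? How high is each barrier? What differs between the two saddle points? And how do the two product sides compare?

A note on terms: the charges are IAO charges and the bond orders are of Wiberg's kind, in the IAO basis, at B3LYP-D3(BJ)/def2-SVP.

Take the one-seven shift to its saddle point. The optimised structure has 1.37 Å for H9-C6 and 1.37 Å for H9-C9 at the transition state of the one-seven hydrogen shift to EZ-alkenes path. Now the one-five shift, with H9 crossing to C2. Its saddle point shows 1.46 Å for H9-C2 and 1.43 Å for H9-C9 at the transition state of the one-five hydrogen shift to Z-alkene path. On position along each route, the transition state is central in both paths.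

Energies next. Unless something else is named, an energy here is an electronic energy at ωB97M-V/def2-TZVP on geometries from B3LYP-D3(BJ)/def2-SVP in the gas phase, and a barrier is counted from the reactant at its lowest located minimum. Set side by side, from the one-five hydrogen shift to Z-alkene path to the one-seven hydrogen shift to EZ-alkenes path the barrier in electronic energy above the reactant at its lowest located minimum at ωB97M-V/def2-TZVP//B3LYP-D3(BJ)/def2-SVP in the gas phase goes down by 14.7 kcal/mol, from 43.1 kcal/mol to 28.4 kcal/mol. Verdict for these notes: the one-seven hydrogen shift to EZ-alkenes path is favoured over the one-five hydrogen shift to Z-alkene path, of the paths computed.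

What differs at the two saddle points? Start with the bond that both routes break: H9-C9 at the transition state of the one-five hydrogen shift to Z-alkene path, 1.43 Å, is longer than that bond at the transition state of the one-seven hydrogen shift to EZ-alkenes path, 1.37 Å. For the one-seven saddle point on its own, H9-C9 and H9-C6 are about equally far along at the transition state of the one-seven hydrogen shift to EZ-alkenes path. At the departing end, the two paths are about the same in the charge on H9 and the charge on C9, all at the transition state. The receiving carbons are different atoms, and the calculation has -0.33 e on C6 at the transition state of the one-seven hydrogen shift to EZ-alkenes path and -0.08 e on C2 at the transition state of the one-five hydrogen shift to Z-alkene path.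

What about the two product sides? The reaction energy in electronic energy between the separate, relaxed molecules of the two sides at ωB97M-V/def2-TZVP//B3LYP-D3(BJ)/def2-SVP in the gas phase on the one-seven hydrogen shift to EZ-alkenes path, 0.6 kcal/mol, is lower than that on the one-five hydrogen shift to Z-alkene path, 6.4 kcal/mol. One final pair of barriers for the record: the barrier in electronic energy above the reactant at its lowest located minimum at B3LYP-D3(BJ)/def2-SVP in the gas phase on the one-five hydrogen shift to Z-alkene path, 41.5 kcal/mol, is higher than that on the one-seven hydrogen shift to EZ-alkenes path, 22.5 kcal/mol.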